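`C1CC([C:9]2=[CH:3][CH:6]=[CH:2][CH2:8][S:7]2)C1`

The reactant has a six-membered ring that holds one sulfur atom and two carbon-carbon double bonds. Sulfur S7 is bonded to C8, a methylene carbon, and to C9, which bears a cyclobutyl group and a double bond to C3. The second double bond joins C6 and C2, and C2 is bonded to C8. C3, C6 and C2 each carry one hydrogen. The cyclobutyl group is the only substituent on the ring. Written with its labels, the step is `C1CC([C:9]2=[CH:3][CH:6]=[CH:2][CH2:8][S:7]2)C1>>C1CC([C:9](=[S:7])/[CH:3]=[CH:6]\[CH:2]=[CH2:8])C1`.

Which bonds change?

The step drawn here, read from left to right, is a six-electron ring opening of a 2H-thiopyran, in which the bond from sulfur to the saturated ring carbon breaks, to an open-chain thiocarbonyl compound with a cis middle double bond.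

In the drawing, S7-C8 breaks. S7-C9 rises to a double bond, C8-C2 rises to a double bond and C6-C3 rises to a double bond. C2-C6 drops to a single bond and C3-C9 drops to a single bond.

What should the opening cost, judged from the structures alone? The forecaster assumed the cyclobutyl group would be a spectator. The forecaster reasoned that a sigma bond would be traded for a thione pi bond and extended conjugation. The forecaster argued that a carbon-sulfur pi bond would be weak because of poor orbital overlap. It thought the new pi bond would fail to repay the lost sigma bond. It reasoned that the ring form should be the more stable isomer and that the opening should be uphill. The forecaster expected the transition state to pay the bond-breaking cost and to adopt a twisted geometry.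

How high is the climb? Unless the sentence names something else, read every energy as electronic energy at ωB97M-V/def2-TZVP on geometries from B3LYP-D3(BJ)/def2-SVP in the gas phase and every barrier as measured from the reactant at its lowest located minimum. The calculation finds a 34.1 kcal/mol barrier at ωB97M-V/def2-TZVP//B3LYP-D3(BJ)/def2-SVP in the gas phase, in electronic energy, above the reactant at its lowest located minimum. The blind forecast of 33.0 kcal/mol for the barrier in electronic energy above the reactant at its lowest located minimum at ωB97M-V/def2-TZVP//B3LYP-D3(BJ)/def2-SVP in the gas phase was 1.1 kcal/mol too low, which counts as a hit.

Does the height depend on the level of theory? Level after level on the same structures (the saddle point and the minima on both sides, from B3LYP-D3(BJ)/def2-SVP), the barrier in electronic energy above the reactant at its lowest located minimum in the gas phase reads 27.1 kcal/mol at B3LYP-D3(BJ)/def2-SVP, 31.6 kcal/mol at PBE0-D3(BJ)/def2-SVP, 31.3 kcal/mol at ωB97X-D/6-311+G(d,p) and 34.1 kcal/mol at ωB97M-V/def2-TZVP. Two of these values can be set against the level that supplied the geometries. Going from B3LYP-D3(BJ)/def2-SVP to PBE0-D3(BJ)/def2-SVP//B3LYP-D3(BJ)/def2-SVP, in electronic energy in the gas phase, raises the barrier, counted from the reactant at its lowest located minimum, by 4.5 kcal/mol. Beside that, going from B3LYP-D3(BJ)/def2-SVP to ωB97X-D/6-311+G(d,p)//B3LYP-D3(BJ)/def2-SVP, in electronic energy in the gas phase, raises the barrier, counted from the reactant at its lowest located minimum, by 4.2 kcal/mol.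

How far does a surrounding continuum move the saddle point relative to the reactant? The barrier, counted from the reactant at its lowest located minimum, moves by 0.4 kcal/mol on the way from the gas phase into a conductor-like polarizable continuum model of acetonitrile, at B3LYP-D3(BJ)/def2-SVP, in electronic energy: the two values count as about the same. Next, the barrier, counted from the reactant at its lowest located minimum, moves by 0.3 kcal/mol on the way from the gas phase into the SMD (solvation model based on density) continuum model of acetonitrile, at B3LYP-D3(BJ)/def2-SVP, in electronic energy: the two values count as about the same. Then the barrier, counted from the reactant at its lowest located minimum, moves by 0.2 kcal/mol on the way from the gas phase into a conductor-like polarizable continuum model of toluene, at B3LYP-D3(BJ)/def2-SVP, in electronic energy: the two values count as about the same. Last, the barrier, counted from the reactant at its lowest located minimum, moves by 0.1 kcal/mol on the way from the gas phase into the SMD (solvation model based on density) continuum model of toluene, at B3LYP-D3(BJ)/def2-SVP, in electronic energy: the two values count as about the same.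

Where does the step lead?

The path has a reaction energy of 27.0 kcal/mol at ωB97M-V/def2-TZVP//B3LYP-D3(BJ)/def2-SVP in the gas phase, in electronic energy, between the minima at the two ends of the path. It shows a reaction energy of 21.5 kcal/mol at B3LYP-D3(BJ)/def2-SVP in the gas phase, in electronic energy, between the minima at the two ends of the path. The step also has a reaction energy of 19.7 kcal/mol at ωB97M-V/def2-TZVP//B3LYP-D3(BJ)/def2-SVP in the gas phase, in electronic energy, between the reactant and the product, each at its lowest located minimum. The blind forecast of 12.0 kcal/mol for the reaction energy in electronic energy between the reactant and the product, each at its lowest located minimum at ωB97M-V/def2-TZVP//B3LYP-D3(BJ)/def2-SVP in the gas phase was 7.7 kcal/mol too low.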